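I start with the ring in which the bonds change, and I write the reaction out to find it: `COC(=O)[N-:3]/[N+:2](C)=[N:5]/C.c1coc([C:7]#[CH:8])c1>>COC(=O)[N:3]1[N:2](C)[N:5](C)[C:7](c2ccco2)=[CH:8]1`. I read the left side. N3 carries the ester group and a formal negative charge. N2 carries a methyl group and a formal positive charge. N5 carries a methyl group and is drawn double to N2. In the alkyne, C7 bears the furan ring and C8 bears a hydrogen. The right side closes the chain of three nitrogens onto the two alkyne carbons. At the saddle point the reacting atoms form a ring of five atoms: N3, N2, N5, C7 and C8. The step drawn here, read from left to right, is a 1,3-dipolar cycloaddition of an azimine to an alkyne. Two bonds form, N5-C7 and N3-C8. N5-N2 drops to a single bond. C7-C8 is drawn triple on the left and double on the right. The formal charges are gone on the right.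

I commit to that reading and turn to the energies. The saddle point and the minima on both sides were optimised at B3LYP-D3(BJ)/def2-SVP. Every other level here is a single point on those geometries. Two questions stay open. How high is this saddle point above the two molecules apart? And how far does that number differ from one level to the next? The level is B3LYP-D3(BJ)/def2-SVP in the gas phase and the energies are given in electronic energy, unless something else is named; a barrier is counted from the separated molecules.

I begin at the geometry's own level. The climb comes out as a barrier of 4.5 kcal/mol in electronic energy above the separated molecules at B3LYP-D3(BJ)/def2-SVP in the gas phase. For the whole step I note a -67.0 kcal/mol reaction energy in electronic energy between the separate, relaxed molecules of the two sides at B3LYP-D3(BJ)/def2-SVP in the gas phase.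

I keep the geometries and take B3LYP-D3(BJ)/6-31G(d) next, where the basis set is what changes. The climb is now a barrier of 4.5 kcal/mol in electronic energy above the separated molecules at B3LYP-D3(BJ)/6-31G(d)//B3LYP-D3(BJ)/def2-SVP in the gas phase. For the whole step I write down a -65.5 kcal/mol reaction energy in electronic energy between the separate, relaxed molecules of the two sides at B3LYP-D3(BJ)/6-31G(d)//B3LYP-D3(BJ)/def2-SVP in the gas phase. In electronic energy in the gas phase, the change from B3LYP-D3(BJ)/def2-SVP to B3LYP-D3(BJ)/6-31G(d)//B3LYP-D3(BJ)/def2-SVP moves the barrier, counted from the separated molecules, by 0.0 kcal/mol, which counts as about the same.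

The last level has another functional and another basis set. Here the climb is a barrier of 10.1 kcal/mol in electronic energy above the separated molecules at ωB97M-V/def2-TZVP//B3LYP-D3(BJ)/def2-SVP in the gas phase. The whole step carries a -65.3 kcal/mol reaction energy in electronic energy between the separate, relaxed molecules of the two sides at ωB97M-V/def2-TZVP//B3LYP-D3(BJ)/def2-SVP in the gas phase. In electronic energy in the gas phase, the change from B3LYP-D3(BJ)/def2-SVP to ωB97M-V/def2-TZVP//B3LYP-D3(BJ)/def2-SVP raises the barrier, counted from the separated molecules, by 5.6 kcal/mol.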